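`CS[C:7](=[S:3])[O:1][C@@H:5](C=O)[CH2:6]c1ccco1>>CS[C:7]([SH:3])=[O:1].O=C/[CH:5]=[CH:6]/c1ccco1`

`CC[CH2:6][C@@H:5](C=O)[O:1][C:7](SC)=[S:3]>>CC/[CH:6]=[CH:5]/C=O.CS[C:7](=[O:1])[SH:3]`

One class holds both reactions shown: taken from left to right as drawn, either one is a Chugaev elimination.

One group is changed between the two structures: the 2-furyl member carries a 2-furyl ring on C6 where the ethyl member carries an ethyl group. On the left-hand side of each reaction stands one molecule, in which O1 joins C5 to C7, C7 bears S3 as a thiocarbonyl sulfur and also a methylthio group, and C5 bears a formyl group. C6 carries two hydrogens there, one of them H6. On the right-hand side stand two molecules: an aldehyde that holds C5 and C6, with one hydrogen left on C6, and a small molecule that holds C7, O1, S3 and H6. In both members H6-S3 forms, H6-C6 breaks and C5-O1 breaks. C6-C5 rises to a double bond, O1-C7 rises to a double bond, and C7-S3 drops to a single bond. The changed group sits directly on C6, an atom whose bonds change, on the left-hand side and on the right-hand side alike. In the 2-furyl member a ring carbon is the atom bonded to C6; in the ethyl member a methylene carbon is.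

One definition serves both members: right-hand side less left-hand side, taken between the separate, relaxed molecules of the two sides; lower means more negative or less positive, and a lower member is named only where the two differ by more than 1.0 kcal/mol; the same structures, those optimised in the gas phase, are used in both media; only the medium changes; the reaction energies stay electronic and at B3LYP-D3(BJ)/def2-SVP.

For the reaction energy in the gas phase the calculation returns 4.5 kcal/mol for the 2-furyl member and 8.2 kcal/mol for the ethyl member; the two differ by 3.7 kcal/mol, with the 2-furyl member the lower.

In a conductor-like polarizable continuum model of toluene the reaction energy of the 2-furyl member is 2.6 kcal/mol and that of the ethyl member 6.6 kcal/mol; the difference comes to 4.0 kcal/mol, and the lower value belongs to the 2-furyl member.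

Run the ethyl member's reaction forwards and the 2-furyl member's backwards, on paper: the energy of that exchange is the ethyl member's reaction energy less the 2-furyl member's.

Putting the conductor-like model of toluene in place of the gas phase shifts the 2-furyl member's reaction energy by -1.9 kcal/mol and the ethyl member's by -1.6 kcal/mol; the difference between the two changes by 0.3 kcal/mol, from +3.7 kcal/mol to +4.0 kcal/mol.

The count for this class covers 124 pairs built from 141 reactions: a pair's difference changes by a median of 0.3 kcal/mol, against 0.8 kcal/mol for a reaction energy alone, both as sizes; in eight pairs out of ten the change is 0.6 kcal/mol or less; a lower member is named in the gas phase in 96 pairs; in the conductor-like model of toluene that member stays lower in 90, gives way in none, and the call is too close in 6; this pair was itself counted for the class.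

In the case of one more pair from this class, the difference in the conductor-like model of toluene can be put equal to the one in the gas phase, a rule that is off by 0.6 kcal/mol or less eight times out of ten; the lower member stays the lower in 90 of 96 pairs that can be ranked; single reaction energies are shifted at least twice as much, 0.8 kcal/mol against 0.3 kcal/mol in the median; agreement between the two settings is counted; the accuracy of the continuum model is a separate matter.

This pair: a change of 0.3 kcal/mol in the difference, within the 0.6 kcal/mol that covers eight pairs in ten; the 2-furyl member stays the lower member, in the gas phase and in the conductor-like model of toluene.

How often such an estimate holds was counted on some computed cases of the class; for further cases it may hold less often.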